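In `C[N-:6][N+:4]#[C:7]C(F)(F)F.COC[N:2]=[CH2:1]>>COC[N:2]1[C:7](C(F)(F)F)=[N:4][N:6](C)[CH2:1]1`, a trifluoromethyl group sits on C7, a methyl group on N6 and a methoxymethyl group on N2, and C1 bears two hydrogens and no other substituent. The step drawn here, read from left to right, is a 1,3-dipolar cycloaddition of a nitrile imine to an imine. The nitrile imine `C[N-:6][N+:4]#[C:7]C(F)(F)F` is drawn with a negative formal charge on N6 and a positive formal charge on N4, and N4 is triple-bonded to C7. The imine `[CH2:1]=[N:2]COC` has a double bond between N2 and C1, with the methylene end at C1. The product `COC[N:2]1[CH2:1][N:6](C)[N:4]=[C:7]1C(F)(F)F` carries no formal charges, and its five-membered ring consists of N2, C7, N4, N6 and C1: three nitrogens and two carbons. Two bonds are new on the product side. C7-N2 forms between the carbon end of the nitrile imine and the imine nitrogen, and N6-C1 forms between the negatively charged nitrogen and the methylene carbon. No bond is lost outright in the drawing. N2-C1 drops to a single bond, and C7-N4, triple on the reactant side, is drawn double in the product. In the product, N2 is bonded to three carbons, and N6 to two carbons and N4. C7 bears no hydrogen, and C1 is the one ring carbon with hydrogens. Each reaction energy is taken between the separate, relaxed molecules of the two sides; electronic energies in the gas phase are used throughout; one set of geometries, optimised at B3LYP-D3(BJ)/def2-SVP, serves both levels. This step's reaction energy is -66.8 kcal/mol at M06-2X/def2-TZVP and -68.9 kcal/mol at ωB97M-V/def2-TZVP, a shift of -2.1 kcal/mol. Among the 49 steps counted for this class, the shift has a median of -2.6 kcal/mol, eight of ten from -3.2 kcal/mol to -1.9 kcal/mol; this step is among those counted and lies inside that span. With a further step of this class in hand, take 2.6 kcal/mol off its reaction energy at M06-2X/def2-TZVP to estimate the one at ωB97M-V/def2-TZVP; 0.7 kcal/mol is the margin, that span's farthest reach from its median; the margin tells how well the one level can stand in for the other in this class, not how accurate either is. Worked on this step, -66.8 kcal/mol less 2.6 kcal/mol makes -69.4 kcal/mol; the value computed at ωB97M-V/def2-TZVP is -68.9 kcal/mol; the difference, 0.5 kcal/mol, is inside the margin.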